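The forecaster reasoned that we are looking at a secondary carbon-hydrogen bond adding across the aldehyde's carbonyl group within one molecule. Let us put the structures on the board so that we all read the same atoms. The aldehyde is `CCCC(C)(C)C=O`, with labels `CC(C)(C[CH2:7]C)[CH:1]=[O:8]`, and the alcohol is `C[CH:7]1CC(C)(C)[CH:1]1[OH:8]`. C7 is the methylene carbon three atoms down the chain from the carbonyl carbon C1, and it carries H7. C7-C1 forms, so a four-membered carbon ring closes. O8-H7 forms and C7-H7 breaks, so the hydrogen leaves carbon for oxygen. C1-O8 drops to a single bond. The four reacting atoms C7, C1, O8 and H7 themselves make a ring of four at the transition state.

Now the reasoning toward the barrier. The forecaster thought that no polar or radical shortcut would be open to such an addition. It reasoned that the hydrogen would have to travel between two atoms that are being drawn into a small ring as it moves. The forecaster judged that the two methyl groups on the quaternary carbon and the methyl group on C7 would help only slightly against the cost of breaking a strong bond to hydrogen. A high barrier was therefore expected.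

On geometry, the forecaster argued that ring closure should be a good way along, since the hydrogen could otherwise not reach the oxygen. The bond from C7 to H7 was expected to be stretched, with the hydrogen roughly midway to O8. The forecaster concluded that a transition state with making and breaking both about midway, in a reaction it thought close to thermoneutral, would be central.

We turn to what the calculation gives, geometry before energy. At the saddle point we find 1.91 Å for C7-C1 and 1.33 Å for O8-H7 and 1.49 Å for C7-H7 at the transition state. For reference, the calculation places C7-H7 at 1.10 Å at the reactant end of the path, and the closed ring has C7-C1 at 1.55 Å at the product end of the path. The motion across the saddle point is described by a single imaginary frequency of 2023i cm-1. In that mode, C7-H7 makes up 57% of the stretching of the three forming and breaking bonds in the imaginary mode, and O8-H7 makes up 43% of the stretching of the three forming and breaking bonds in the imaginary mode.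

How far has each bond come? A word on terms: by bond order is meant the Wiberg bond order in the IAO basis, by charge the IAO charge, at B3LYP-D3(BJ)/def2-SVP. The calculation gives that C7-H7 has made 77% of its change in bond order at the transition state and that C7-C1 has made 50% of its change in bond order. For the bond to oxygen, O8-H7 has made 29% of its change in bond order. Over the set, the three forming and breaking bonds have made 52% of their change in bond order on average. The migrating hydrogen appears as H7 with a charge of 0.38 e, next to O8 with a charge of -0.63 e. As for the course of the path, along the path the bonds change in one stage.

Then the energies, and a convention for them: energies are given in electronic energy at ωB97M-V/def2-TZVP//B3LYP-D3(BJ)/def2-SVP in the gas phase, unless something else is named, and a barrier is counted from the minimum at the reactant end of the path. The calculation gives an 85.3 kcal/mol barrier in electronic energy above the minimum at the reactant end of the path at ωB97M-V/def2-TZVP//B3LYP-D3(BJ)/def2-SVP in the gas phase. Across the whole step it gives a reaction energy of 8.9 kcal/mol in electronic energy between the minima at the two ends of the path at ωB97M-V/def2-TZVP//B3LYP-D3(BJ)/def2-SVP in the gas phase. At this level, the step is further uphill than the forecaster's guess of close to thermoneutral.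

Now we go down the list item by item. On the ring-closing bond: the blind forecast of 2.05 Å for C7-C1 at the transition state came out 0.14 Å too long, which counts as a hit. On the bond that releases the hydrogen: the forecast of 1.42 Å for C7-H7 came out 0.07 Å too short, which counts as a hit. On the position of the saddle point: the blind forecast that the transition state would be central holds: the saddle point is central. On the height of the climb: the blind forecast of 68.0 kcal/mol for the barrier in electronic energy above the minimum at the reactant end of the path at ωB97M-V/def2-TZVP//B3LYP-D3(BJ)/def2-SVP in the gas phase came out 17.3 kcal/mol too low.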